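Cyano groups and one methyl group stand on the reacting carbons of this step: `C/[CH:3]=[CH:4]/[CH:5]=[CH:8]/C#N.N#C[C:2]#[C:1]C#N>>C[C@@H:3]1[CH:4]=[CH:5][C@H:8](C#N)[C:1](C#N)=[C:2]1C#N`. The step drawn here, read from left to right, is a Diels-Alder reaction with an alkyne as the dienophile.

What are the two molecules? The diene is `C/[CH:3]=[CH:4]/[CH:5]=[CH:8]/C#N`: two carbon-carbon double bonds, C3-C4 and C5-C8, joined through the single bond C4-C5. The alkyne is `N#C[C:2]#[C:1]C#N`: one triple bond, C2-C1, with a cyano group at each end and nothing else in the molecule.

What does each reacting atom carry as drawn? At one end of the diene, C3 bears a methyl group and a hydrogen. At the other end, C8 bears a cyano group and a hydrogen. The two inner atoms, C4 and C5, bear one hydrogen each. On the alkyne, C1 and C2 each bear one cyano group. The diene therefore has two different groups at its ends, whereas the alkyne has the same group at both.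

Which bonds change? Two bonds form, both in the same step: C3-C2 joins one end of the diene to the alkyne, and C8-C1 joins the other end. C3-C4 drops to a single bond, and so does C5-C8. C4-C5 rises to a double bond. C2-C1, a triple bond in the alkyne, is a double bond in the product.

What is new in the product? It holds a ring of six carbon atoms with two double bonds and three cyano groups, and C3 and C8 are now stereocentres, each with a configuration drawn: `C[C@@H]1C=C[C@H](C#N)C(C#N)=C1C#N`.

On geometries from B3LYP-D3(BJ)/def2-SVP throughout: electronic energies in the gas phase, with barriers from the separated molecules. At B3LYP-D3(BJ)/def2-SVP this step's barrier is 15.1 kcal/mol, at ωB97M-V/def2-TZVP 19.9 kcal/mol: a move by +4.8 kcal/mol. The 78 steps of its class computed alike show +5.5 kcal/mol in the median for that change, eight of ten between +3.9 kcal/mol and +7.8 kcal/mol: this step lies inside that span. What to allow for on a next step of this class computed alike: 2.3 kcal/mol around the barrier at B3LYP-D3(BJ)/def2-SVP with the class's median added, as in eight of ten or more of these steps. For this step the sum is 20.6 kcal/mol and the barrier at ωB97M-V/def2-TZVP 19.9 kcal/mol: 0.7 kcal/mol apart, within the allowance; with nothing added the two barriers lie 4.8 kcal/mol apart; this step is one of the 78 steps counted.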